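What can be read off before any calculation? The drawing comes first: `CC(=O)O/[CH:6]=[CH:7]/[CH:3]=[CH:2]/C.C[C:8]#[C:5]C#N>>CC(=O)O[C@H:6]1[CH:7]=[CH:3][C@@H:2](C)[C:5](C#N)=[C:8]1C`. On the chain of `C/[CH:2]=[CH:3]/[CH:7]=[CH:6]/OC(C)=O`, C6 carries the oxygen of an acetate group and C2 carries a methyl group, while C7 and C3 between them bear only hydrogen. In `C[C:8]#[C:5]C#N`, C5 carries the cyano group and C8 carries a methyl group. The new bonds are C2-C5 and C6-C8, so each substituted end of the chain meets a substituted carbon of the triple bond. C3-C7 rises to a double bond, C2-C3 and C7-C6 drop to single bonds, and C5-C8 drops from a triple to a double bond. The product `CC(=O)O[C@H]1C=C[C@@H](C)C(C#N)=C1C` has a ring of six carbons.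

The step drawn here, read from left to right, is a Diels-Alder reaction with an alkyne as the dienophile.

How high is the barrier of this step? A careful reader wants to know what that question asks. Which kind of energy is meant, counted from which zero, and at which level? Does the number stay put when any of these is changed?

A convention has to be fixed before the first number: energies are given in electronic energy at ωB97M-V/def2-TZVP//B3LYP-D3(BJ)/def2-SVP in the gas phase and a barrier is counted from the separated molecules, unless something else is named. On that footing, the calculation finds a barrier of 20.7 kcal/mol above the separated molecules, in electronic energy at ωB97M-V/def2-TZVP//B3LYP-D3(BJ)/def2-SVP in the gas phase.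

What happens when the bare electronic energy gives way to the next kind? With zero-point energy included, the saddle point stands at a barrier of 22.1 kcal/mol above the separated molecules, in electronic energy with zero-point energy at ωB97M-V/def2-TZVP//B3LYP-D3(BJ)/def2-SVP in the gas phase. For the geometry's own level, going from electronic energy to electronic energy with zero-point energy at B3LYP-D3(BJ)/def2-SVP in the gas phase raises the barrier, counted from the separated molecules, by 1.4 kcal/mol.

The enthalpy of activation is the heat content of the saddle point minus that of the separated molecules, with vibrational and thermal energy counted in. The computed value is a barrier of 21.3 kcal/mol above the separated molecules, in enthalpy at ωB97M-V/def2-TZVP//B3LYP-D3(BJ)/def2-SVP in the gas phase. Again for the geometry's own level, going from electronic energy to enthalpy at B3LYP-D3(BJ)/def2-SVP in the gas phase moves the barrier, counted from the separated molecules, by 0.6 kcal/mol: the two values count as about the same.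

What does free energy do to the picture? The harmonic treatment brings a barrier of 35.1 kcal/mol above the separated molecules, in free energy (harmonic, 1 atm) at ωB97M-V/def2-TZVP//B3LYP-D3(BJ)/def2-SVP in the gas phase. The matching shift is plain: going from electronic energy to free energy (harmonic, 1 atm) at B3LYP-D3(BJ)/def2-SVP in the gas phase raises the barrier, counted from the separated molecules, by 14.4 kcal/mol.

Are the low modes a concern? Handled after Grimme, they give a barrier of 35.3 kcal/mol above the separated molecules, in free energy (low modes after Grimme, 1 atm) at ωB97M-V/def2-TZVP//B3LYP-D3(BJ)/def2-SVP in the gas phase. Here too the shift can be stated: going from electronic energy to free energy (low modes after Grimme, 1 atm) at B3LYP-D3(BJ)/def2-SVP in the gas phase raises the barrier, counted from the separated molecules, by 14.6 kcal/mol.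

One choice remains within free energy, the standard state. The harmonic figure becomes a barrier of 33.2 kcal/mol above the separated molecules, in free energy (harmonic, 1 M) at ωB97M-V/def2-TZVP//B3LYP-D3(BJ)/def2-SVP in the gas phase. With the low modes after Grimme, the calculation arrives at a barrier of 33.4 kcal/mol above the separated molecules, in free energy (low modes after Grimme, 1 M) at ωB97M-V/def2-TZVP//B3LYP-D3(BJ)/def2-SVP in the gas phase.

Now the geometries stay as they are and only the level of the energy changes. How far does the barrier respond? Side by side, the barrier in electronic energy above the separated molecules in the gas phase, always with the saddle point and the minima on both sides as optimised at B3LYP-D3(BJ)/def2-SVP, comes to 14.2 kcal/mol at B3LYP-D3(BJ)/def2-SVP, 20.7 kcal/mol at M06-2X/def2-TZVP, 15.7 kcal/mol at PBE0-D3(BJ)/def2-TZVP, 18.8 kcal/mol at ωB97X-D/def2-SVP and 20.7 kcal/mol at ωB97M-V/def2-TZVP. Each shift can be taken in turn. First, in electronic energy in the gas phase, the change from B3LYP-D3(BJ)/def2-SVP to M06-2X/def2-TZVP//B3LYP-D3(BJ)/def2-SVP raises the barrier, counted from the separated molecules, by 6.5 kcal/mol. Next, in electronic energy in the gas phase, the change from B3LYP-D3(BJ)/def2-SVP to PBE0-D3(BJ)/def2-TZVP//B3LYP-D3(BJ)/def2-SVP raises the barrier, counted from the separated molecules, by 1.5 kcal/mol. Finally, in electronic energy in the gas phase, the change from B3LYP-D3(BJ)/def2-SVP to ωB97X-D/def2-SVP//B3LYP-D3(BJ)/def2-SVP raises the barrier, counted from the separated molecules, by 4.6 kcal/mol.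

Where does the step lead?

The path shows a reaction energy that comes to -53.6 kcal/mol between the minima at the two ends of the path, in electronic energy at B3LYP-D3(BJ)/def2-SVP in the gas phase.

The step has a reaction energy that comes to -59.1 kcal/mol between the minima at the two ends of the path, in electronic energy at ωB97M-V/def2-TZVP//B3LYP-D3(BJ)/def2-SVP in the gas phase.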